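The reaction as drawn carries an azide group and a chlorine on adjacent carbons of a six-membered ring: `Cl[C:8]1=[CH:4]CCC[C@@H:9]1[N:1]=[N+:6]=[N-:3]>>Cl[C:8]1=[CH:9]CCC[C@H:4]1[N:3]=[N+:6]=[N-:1]`. The step drawn here, read from left to right, is a [3,3]-sigmatropic shift of an allylic azide (Winstein rearrangement). The two sides of this step are mirror images of one molecule, which a drawing without stereo marks does not show: the step is degenerate.

The reactant is a cyclohexene whose ring double bond joins C8 and C4. C8 bears the chlorine, and C4 bears one hydrogen. C9, the other ring neighbour of C8, bears one hydrogen and the azide group, which is attached through N1. The azide chain runs from N1 through N6, which has a formal positive charge, to the terminal N3, which has a formal negative charge. Three methylene groups complete the ring between C4 and C9. In the step, the N3-C4 bond forms and the N1-C9 bond breaks. C8-C4 drops to a single bond, and C9-C8 rises to a double bond. In the product, C4 bears the azide group through N3, and the terminal N1 has the formal negative charge. Each side has one stereocentre: C9 in the reactant and C4 in the product.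

Each barrier stands above the reactant at its lowest located minimum; all barriers rest on electronic energies from B3LYP-D3(BJ)/def2-SVP; the structures are the gas-phase ones throughout, and a solvent model is laid on them in single-point calculations. From the gas phase to a conductor-like polarizable continuum model of toluene this step's barrier goes from 25.5 kcal/mol to 24.4 kcal/mol: the change of medium shifts the barrier by -1.1 kcal/mol. Taking the 140 counted steps of the class together, the shift of the barrier has -0.9 kcal/mol as its median and -1.4 kcal/mol to -0.4 kcal/mol as the span of eight in ten; this step does not belong to those counted and lies within that span; this step carries the note above, and most steps with such a note were left out of such counts. If a further step of this class is in question, the estimate of the barrier in the conductor-like model of toluene is the value in the gas phase less 0.9 kcal/mol; the margin on that is 0.5 kcal/mol, the farthest that the span runs from its median; the margin speaks of the shift alone and leaves open whether the continuum model is right; more than half of the median shift is margin here (0.5 kcal/mol of 0.9 kcal/mol): the direction carries to a further step, the size much less so. On the present step 25.5 kcal/mol less 0.9 kcal/mol comes out at 24.6 kcal/mol, beside 24.4 kcal/mol computed in the conductor-like model of toluene, so that 0.2 kcal/mol lies between the two, inside the margin; with nothing taken off the gap would be 1.1 kcal/mol.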